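Notes to self on this step: `CCO[C:8]1=[C:3](C(=O)OC)[C@@H:2]2O[C@H:6]1[CH:4]=[CH:5]2>>CCO[c:8]1[c:3](C(=O)OC)[cH:2]o[cH:6]1.[CH:5]#[CH:4]`.

Start with what sits where. C8 carries the ethoxy group, C3 carries the methyl ester group, and a double bond joins these two carbons. C2 and C6 are the bridgehead carbons: each bears one hydrogen, and a single oxygen atom links them. C2 is bonded to C3 and C5; C6 is bonded to C8 and C4. So C2 stands next to the ester carbon and C6 next to the ethoxy carbon. C4 and C5 make up the second carbon-carbon double bond, each with one hydrogen and no substituent.

Ring count for the reactant as drawn: six carbons form one ring, and the oxygen bridge divides it into two five-membered rings, each of which contains that oxygen.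

Now the product side. One product is acetylene, and it consists of C4 and C5 with their hydrogens. Both carbons must therefore come away from the bridgeheads: C2-C5 breaks and C6-C4 breaks. One molecule goes in and two come out. The oxygen stays bonded to C2 and C6, and the ethoxy and ester groups stay where they are.

What remains is the five-membered ring of C2, C3, C8, C6 and the oxygen, now a furan. Its double bonds are in new places: C2-C3 rises to a double bond, C8-C6 rises to a double bond, and C3-C8 drops to a single bond. C4-C5 rises to a triple bond. Read from right to left, the arrow is acetylene adding across C2 and C6 of the furan, so the forward direction is a cycloreversion.

How high is the barrier for this breakup?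

Each number in a solvent rests on single points at the gas-phase geometries, in electronic energy at B3LYP-D3(BJ)/def2-SVP, and is set against the gas phase; the barrier is counted from the minimum at the reactant end of the path; up to 0.5 kcal/mol counts as about the same. For this step the calculation gives a barrier of 42.3 kcal/mol in the gas phase. With the conductor-like model, acetonitrile raises the barrier by 0.1 kcal/mol; toluene raises it by 0.1 kcal/mol: both count as about the same as in the gas phase. With SMD, acetonitrile raises the barrier by 1.0 kcal/mol; toluene raises it by 1.4 kcal/mol. Between the conductor-like model and SMD the barrier differs most for toluene: by 1.3 kcal/mol, SMD's being the higher. The charges are IAO charges. The labelled atoms are the carbons C2, C3, C8, C6, C4 and C5: C2-C5 and C6-C4 break, C2-C3 and C8-C6 rise to double bonds, C3-C8 drops to a single bond, and C4-C5 rises to a triple bond. Signs aside, the labelled atoms bear about as much charge at the transition state as at the reactant end of the path. In every 100 steps computed alike whose labelled atoms bear about as much charge, signs aside, at the transition state, acetonitrile in the conductor-like model lowers the barrier in 48, raises it in 17 and leaves it about the same in 35: this step belongs to the 35 with about the same barrier; in SMD acetonitrile raises this step's barrier.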